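In `[F:2][C:8][F:9].CC(C)(c1ccc(C#N)cc1)[C:7]#[CH:5]>>CC(C)(c1ccc(C#N)cc1)[C:7]1=[CH:5][C@@:8]1([F:2])[F:9]`, the carbon C8 bears two fluorine atoms and nothing else. C5 is the terminal alkyne carbon with its hydrogen, while C7 carries a quaternary carbon with two methyl groups and a phenyl ring, and that ring has a cyano group at its para position. The step drawn here, read from left to right, is an addition of a singlet carbene to an alkyne (a cyclopropene forms). The new bonds C8-C5 and C8-C7 form, and C5-C7, drawn triple in the alkyne, is drawn double in the product.

The forecaster reasoned that lone pairs on the two fluorine atoms stabilised the empty orbital of C8. It judged this carbene a reluctant electrophile. The approach to the alkyne should sacrifice part of that donation and make the barrier noticeably higher than for unstabilised carbenes. The carbene should still reach C5 with ease. The remote cyanophenyl group should pull only slightly on the triple bond. For the reaction energy, the forecaster reasoned that two new carbon-carbon bonds gained for one pi bond would release much energy. It reasoned that the small ring and the lost fluorine stabilisation would take energy back. The step should still run clearly downhill.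

Unless something else is named, an energy here is an electronic energy at ωB97M-V/def2-TZVP on geometries from B3LYP-D3(BJ)/def2-SVP in the gas phase, and a barrier is counted from the separated molecules. The calculation finds an 11.0 kcal/mol barrier in electronic energy above the separated molecules at ωB97M-V/def2-TZVP//B3LYP-D3(BJ)/def2-SVP in the gas phase. On the height of this saddle point, the blind forecast of 11.0 kcal/mol for the barrier in electronic energy above the separated molecules at ωB97M-V/def2-TZVP//B3LYP-D3(BJ)/def2-SVP in the gas phase came out exactly right, which counts as a hit.

Zero-point energy is the vibrational energy that a molecule keeps even in its lowest state. With this term comes an 11.7 kcal/mol barrier in electronic energy with zero-point energy above the separated molecules at ωB97M-V/def2-TZVP//B3LYP-D3(BJ)/def2-SVP in the gas phase. The next kind of energy brings an 11.3 kcal/mol barrier in enthalpy above the separated molecules at ωB97M-V/def2-TZVP//B3LYP-D3(BJ)/def2-SVP in the gas phase. The harmonic treatment of free energy places the saddle point at a 23.3 kcal/mol barrier in free energy (harmonic, 1 atm) above the separated molecules at ωB97M-V/def2-TZVP//B3LYP-D3(BJ)/def2-SVP in the gas phase. The treatment of the low modes then gives a 24.0 kcal/mol barrier in free energy (low modes after Grimme, 1 atm) above the separated molecules at ωB97M-V/def2-TZVP//B3LYP-D3(BJ)/def2-SVP in the gas phase. The change of standard state leads to a 21.4 kcal/mol barrier in free energy (harmonic, 1 M) above the separated molecules at ωB97M-V/def2-TZVP//B3LYP-D3(BJ)/def2-SVP in the gas phase. Both changes at once yield a 22.1 kcal/mol barrier in free energy (low modes after Grimme, 1 M) above the separated molecules at ωB97M-V/def2-TZVP//B3LYP-D3(BJ)/def2-SVP in the gas phase.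

The same passage can be followed at the level of the geometries. Going from electronic energy to electronic energy with zero-point energy at B3LYP-D3(BJ)/def2-SVP in the gas phase moves the barrier, counted from the separated molecules, by 0.7 kcal/mol, which counts as about the same. There, going from electronic energy to enthalpy at B3LYP-D3(BJ)/def2-SVP in the gas phase moves the barrier, counted from the separated molecules, by 0.3 kcal/mol, which counts as about the same. Next, going from electronic energy to free energy (harmonic, 1 atm) at B3LYP-D3(BJ)/def2-SVP in the gas phase raises the barrier, counted from the separated molecules, by 12.3 kcal/mol. Finally, going from electronic energy to free energy (low modes after Grimme, 1 M) at B3LYP-D3(BJ)/def2-SVP in the gas phase raises the barrier, counted from the separated molecules, by 11.1 kcal/mol.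

Turning to the method, keeping the structures of the saddle point and of the minima on both sides as B3LYP-D3(BJ)/def2-SVP gave them, the barrier in electronic energy above the separated molecules in the gas phase is 3.7 kcal/mol at B3LYP-D3(BJ)/def2-SVP, 4.9 kcal/mol at PBE0-D3(BJ)/def2-TZVP, 9.2 kcal/mol at ωB97X-D/6-311+G(d,p), 7.7 kcal/mol at ωB97X-D/def2-SVP and 11.0 kcal/mol at ωB97M-V/def2-TZVP. A second comparison starts from the level of the geometries. In electronic energy in the gas phase, the change from B3LYP-D3(BJ)/def2-SVP to PBE0-D3(BJ)/def2-TZVP//B3LYP-D3(BJ)/def2-SVP raises the barrier, counted from the separated molecules, by 1.2 kcal/mol. For the two remaining levels, in electronic energy in the gas phase, the change from B3LYP-D3(BJ)/def2-SVP to ωB97X-D/def2-SVP//B3LYP-D3(BJ)/def2-SVP raises the barrier, counted from the separated molecules, by 4.0 kcal/mol, and in electronic energy in the gas phase, the change from B3LYP-D3(BJ)/def2-SVP to ωB97X-D/6-311+G(d,p)//B3LYP-D3(BJ)/def2-SVP raises the barrier, counted from the separated molecules, by 5.5 kcal/mol.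

The path closes with a reaction energy of -47.2 kcal/mol in electronic energy between the minima at the two ends of the path at ωB97M-V/def2-TZVP//B3LYP-D3(BJ)/def2-SVP in the gas phase. The geometry level gives a reaction energy of -53.4 kcal/mol in electronic energy between the minima at the two ends of the path at B3LYP-D3(BJ)/def2-SVP in the gas phase. The separate molecules show a reaction energy of -51.0 kcal/mol in electronic energy between the separate, relaxed molecules of the two sides at ωB97M-V/def2-TZVP//B3LYP-D3(BJ)/def2-SVP in the gas phase. The blind forecast of -37.0 kcal/mol for the reaction energy in electronic energy between the separate, relaxed molecules of the two sides at ωB97M-V/def2-TZVP//B3LYP-D3(BJ)/def2-SVP in the gas phase came out 14.0 kcal/mol too high.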